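How high is the barrier of the following step, and by how much does that number differ from one level of theory to the next? The reacting atoms and the groups on them can be read off the reaction as drawn: `O=[C:6]=[C:8](Cl)Cl.COC[C:9]#[CH:1]>>COC[C:9]1=[CH:1][C:8](Cl)(Cl)[C:6]1=O`. C8 bears two chlorine atoms, and C6 bears the oxygen. C9 carries the methoxymethyl group, and C1 carries a single hydrogen. C8 and C6 share a double bond, while C9 and C1 share a triple bond. On the right, C8-C1 and C6-C9 are new bonds, C8-C6 drops to a single bond and C9-C1 becomes a double bond, so a four-membered ring closes. As drawn, from left to right, this step is a [2+2] cycloaddition of a ketene with an alkyne to a cyclobutenone.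

The saddle point and the minima on both sides were optimised at B3LYP-D3(BJ)/def2-SVP, and every other level is a single point on those geometries. Two questions are open: how high is the barrier at the level of the geometry, and what does each other level give for the same structures? What follows is electronic energy at B3LYP-D3(BJ)/def2-SVP in the gas phase, with each barrier counted from the separated molecules, wherever nothing else is named. The calculation finds an 11.8 kcal/mol barrier in electronic energy above the separated molecules at B3LYP-D3(BJ)/def2-SVP in the gas phase. For the whole step it yields a reaction energy that comes to -58.6 kcal/mol in electronic energy between the separate, relaxed molecules of the two sides at B3LYP-D3(BJ)/def2-SVP in the gas phase.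

What happens when only the basis set changes? The single point at B3LYP-D3(BJ)/def2-TZVP has a 14.7 kcal/mol barrier in electronic energy above the separated molecules at B3LYP-D3(BJ)/def2-TZVP//B3LYP-D3(BJ)/def2-SVP in the gas phase. The step as a whole comes out with a reaction energy that comes to -52.1 kcal/mol in electronic energy between the separate, relaxed molecules of the two sides at B3LYP-D3(BJ)/def2-TZVP//B3LYP-D3(BJ)/def2-SVP in the gas phase. From B3LYP-D3(BJ)/def2-SVP to B3LYP-D3(BJ)/def2-TZVP//B3LYP-D3(BJ)/def2-SVP the barrier, counted from the separated molecules, rises by 2.9 kcal/mol; both barriers are in electronic energy in the gas phase.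

Another basis set comes next, and the single point at B3LYP/6-31G(d) shows a 16.3 kcal/mol barrier in electronic energy above the separated molecules at B3LYP/6-31G(d)//B3LYP-D3(BJ)/def2-SVP in the gas phase. Between the two sides stands a reaction energy that comes to -56.1 kcal/mol in electronic energy between the separate, relaxed molecules of the two sides at B3LYP/6-31G(d)//B3LYP-D3(BJ)/def2-SVP in the gas phase. From B3LYP-D3(BJ)/def2-SVP to B3LYP/6-31G(d)//B3LYP-D3(BJ)/def2-SVP the barrier, counted from the separated molecules, rises by 4.5 kcal/mol; both barriers are in electronic energy in the gas phase.

Two levels remain, and they share the basis set of the first single point. What do they give? The calculation with ωB97X-D/def2-TZVP has an 18.8 kcal/mol barrier in electronic energy above the separated molecules at ωB97X-D/def2-TZVP//B3LYP-D3(BJ)/def2-SVP in the gas phase. The two sides of the step are separated by a reaction energy that comes to -56.8 kcal/mol in electronic energy between the separate, relaxed molecules of the two sides at ωB97X-D/def2-TZVP//B3LYP-D3(BJ)/def2-SVP in the gas phase. From B3LYP-D3(BJ)/def2-SVP to ωB97X-D/def2-TZVP//B3LYP-D3(BJ)/def2-SVP the barrier, counted from the separated molecules, rises by 7.0 kcal/mol; both barriers are in electronic energy in the gas phase.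

The last single point, at ωB97M-V/def2-TZVP, shows an 18.7 kcal/mol barrier in electronic energy above the separated molecules at ωB97M-V/def2-TZVP//B3LYP-D3(BJ)/def2-SVP in the gas phase. For the two sides it gives a reaction energy that comes to -56.4 kcal/mol in electronic energy between the separate, relaxed molecules of the two sides at ωB97M-V/def2-TZVP//B3LYP-D3(BJ)/def2-SVP in the gas phase. From B3LYP-D3(BJ)/def2-SVP to ωB97M-V/def2-TZVP//B3LYP-D3(BJ)/def2-SVP the barrier, counted from the separated molecules, rises by 6.9 kcal/mol; both barriers are in electronic energy in the gas phase.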